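Student: Looking at `[C:1]1(c2c(c3c(n(O)c2CC2(CCCCC2)[CH:6]=1)ccc(c3)Cl)=O)[O:7][CH2:8][CH:3]=[CH2:2]>>[CH2:8]=[CH:3][CH2:2][C@H:6]1C2(Cc3n(c4c(cc(cc4)Cl)c(c3[C:1]1=[O:7])=O)O)CCCCC2`, what has to change, and what is the barrier?

Tutor: C2-C6 has to form and C8-O7 has to break. The step is a Claisen shift of an allyl enol ether. Now take the atoms around those two bonds. In the reactant, O7 joins C1 to the methylene carbon C8, and C8 is bonded to C3, which is double-bonded to the terminal methylene carbon C2. C6 carries one hydrogen and is double-bonded to C1, and its other neighbour is the ring carbon shared with the cyclohexane ring. The chlorine and the hydroxy group on the ring nitrogen stand on none of the reacting atoms. The drawn structures show further changes: C1-C6 drops to a single bond, O7-C1 rises to a double bond, C3-C8 rises to a double bond, and C2-C3 becomes a single bond.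

So how long are the two key bonds at the transition state? On the reactant side the computation yields C8-O7 measuring 1.43 Å at the reactant end of the path. On the product side there is C2-C6 measuring 1.54 Å at the product end. The optimised saddle point has 2.16 Å for C2-C6 and 1.81 Å for C8-O7 at the transition state.

A word on the measure for the next question: GFN2-xTB provided the Wiberg bond orders. How far has each bond changed in that same structure? The saddle point shows a C2-C6 bond order of 0.37 in the transition state and a C8-O7 bond order of 0.52. Around C1, the ring part shows a C1-C6 bond order of 1.40 and an O7-C1 bond order of 1.33. The three-carbon chain shows a C3-C8 bond order of 1.33 and a C2-C3 bond order of 1.53.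

Now your question about height, and where the step comes out. For the energies, barriers start from the reactant-side minimum, in gas-phase electronic energy, if nothing else is said. Behind both geometries and energies stands OrbMol v2, which is a neural network potential. The calculation returns a 30.1 kcal/mol barrier. For the whole step there is a -20.4 kcal/mol reaction energy, from the first minimum to the last. The barrier is that of one starting conformer. The potential mimics ωB97M-V with def2-TZVPD. The energy of the saddle point was lowered by three tenths of a kcal/mol, to agree with DFT on steps of this kind.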